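In `C[CH:8]=[N+:2]=[N-:7].CC(C)N(C)[C:1]#[N:9]>>CC(C)N(C)[C:1]1=[N:9][N:7]=[N:2][C@@H:8]1C`, two bonds have to be made, C8-C1 and N7-N9, and none has to be broken entirely. As drawn, from left to right, this step is a 1,3-dipolar cycloaddition of a diazo compound to a cyano group. In the diazo compound `C[CH:8]=[N+:2]=[N-:7]`, C8 carries a methyl group and one hydrogen and is double-bonded to the central nitrogen N2, which bears the formal positive charge; the terminal nitrogen N7 bears the formal negative charge. In the cyano compound `CC(C)N(C)[C:1]#[N:9]`, C1 is triply bonded to N9 and carries an amine nitrogen with one methyl group and one isopropyl group. C8-N2 drops to a single bond, and C1-N9 passes from a triple to a double bond. The product `CC(C)N(C)[C:1]1=[N:9][N:7]=[N:2][C@@H:8]1C` contains a new five-membered ring of C1, N9, N7, N2 and C8. In it, C8 is a stereocentre bearing a methyl group, a hydrogen, C1 and N2; C1 bears the amine nitrogen and is double-bonded to N9, which is singly bonded to N7; and N2 and N7 carry no formal charge. Gas phase, electronic energies, barriers from the separated molecules; the geometries come from B3LYP-D3(BJ)/def2-SVP. 24.0 kcal/mol at B3LYP/def2-SVP, 16.7 kcal/mol at B3LYP-D3(BJ)/def2-SVP: this step's barrier moves by -7.3 kcal/mol between the two. The moves of 57 steps computed alike in its class have the median -6.8 kcal/mol; between -8.7 kcal/mol and -5.2 kcal/mol fall eight of ten moves: this step lies inside that span. What carries over to a next step computed alike is the barrier at B3LYP/def2-SVP plus the class's median, with an allowance of 1.9 kcal/mol, as an estimate of the barrier at B3LYP-D3(BJ)/def2-SVP: for eight of ten or more of the counted steps the allowance was enough. With nothing added this step's barriers at B3LYP/def2-SVP and at B3LYP-D3(BJ)/def2-SVP lie 7.3 kcal/mol apart; with the median added the sum reads 17.2 kcal/mol and misses by 0.5 kcal/mol: within the allowance. This step is itself among the 57 steps counted.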